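`Br[C:2]#[N+:9][O-:5].CS(=O)(=O)[C:7]#[N:6]`

As drawn, a bromine atom sits directly on C2 of the nitrile oxide `Br[C:2]#[N+:9][O-:5]`, and a methanesulfonyl group sits directly on C7 of `CS(=O)(=O)[C:7]#[N:6]`, with the sulfur of that group as the atom bonded to C7. The one molecule on the product side is `CS(=O)(=O)[c:7]1[o:5][n:9][c:2](Br)[n:6]1`, a ring of five atoms: one oxygen, two nitrogens and two carbons.

As drawn, from left to right, this step is a 1,3-dipolar cycloaddition of a nitrile oxide to a cyano group.

In the nitrile oxide the reacting atoms run in a chain C2, N9, O5, with a triple bond C2-N9, a formal positive charge on N9 and a formal negative charge on O5. In the second molecule N6 is the terminal atom of the triple bond N6-C7 and carries no substituent. Two bonds form, C2-N6 and O5-C7: the carbon end of the nitrile oxide joins the nitrogen of the cyano group, and its oxygen end joins the carbon of that group. No link between two atoms is gone on the product side; what is gone is multiplicity. C2-N9 and N6-C7, triple bonds on the reactant side, are double bonds of the ring when it is written with localised bonds. The formal charges on N9 and O5 have no counterpart in the product, which is drawn neutral at every atom. The bromine-bearing C2 and the sulfonyl-bearing C7 are both bonded to N6, and O5 ties C7 to N9.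

Each reaction energy is the difference between the separate, relaxed molecules of the two sides: what the product side has, less what the reactant side has; everything here is at B3LYP-D3(BJ)/def2-SVP in the gas phase, the geometries and harmonic frequencies too; in this class two molecules become one; 298.15 K, every species an ideal gas at 1 atm. A correction of +15.9 kcal/mol leads from this step's reaction energy of -62.3 kcal/mol in electronic energy to -46.4 kcal/mol in free energy. By itself the entropy term is +13.8 kcal/mol: of two molecules' translation and rotation only one molecule's is left in the product; zero-point energy and thermal enthalpy make up the other +2.1 kcal/mol of the correction. Whatever the class, over 22,021 computed steps in which two molecules become one, the largest with 28 non-hydrogen atoms, the median correction is +18.1 kcal/mol, four in five from +16.1 kcal/mol to +19.7 kcal/mol; where no class is known, add 18.1 kcal/mol to the electronic reaction energy and keep a margin of 2.0 kcal/mol. The margin is too narrow for some kinds of joining, though, whose correction is only about 15 kcal/mol. Among 66 counted steps of this class the median correction is +17.4 kcal/mol; +16.2 kcal/mol to +18.4 kcal/mol holds four in five; this step lies under that range. The reaction energy in free energy of a further step of this class is estimated by its electronic reaction energy plus 17.4 kcal/mol, the margin being 1.2 kcal/mol, as far as that range reaches from the median; both margins are on the correction between the two kinds of energy, neither on the level's own error. Worked on this step, the rule by the count of molecules gives -44.2 kcal/mol; computed: -46.4 kcal/mol; 2.2 kcal/mol apart, outside the count's margin of 2.0 kcal/mol. By the class's median, -62.3 kcal/mol plus 17.4 kcal/mol, the estimate for this step is -44.9 kcal/mol: a gap of 1.5 kcal/mol to the computed -46.4 kcal/mol, outside the class's margin of 1.2 kcal/mol; on this step the class's rule is the closer of the two.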